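On seeing `[CH3:1][CH2:7][C:4](C)(C)[CH:3]=[O:8]` and its two products, the forecaster thought of a hydrogen handed round a ring. The drawn structures show the frame. The aldehyde carbon C3 is bonded to the quaternary carbon C4, which carries two methyl groups and the ethyl chain made of C7 and C1. H1 is one of the hydrogens on the terminal carbon C1. In the products `C[C:4](C)=[CH:3][OH:8]` and `[CH2:1]=[CH2:7]`, the former H1 is bonded to O8. The O8-H1 bond forms, the C1-H1 bond breaks and the C4-C7 bond breaks. C7-C1 rises to a double bond, C4-C3 rises to a double bond, and C3-O8 drops to a single bond. The reacting atoms O8, C3, C4, C7, C1 and H1 form a ring of six atoms at the transition state.

For the barrier, the forecaster reasoned that two things pull against each other. It reasoned that the two methyl groups on C4 would give a substituted enol and should ease the cleavage somewhat. The forecaster argued that oxygen would be a reluctant taker of the hydrogen, and that enol and ethylene should lie above the aldehyde in energy. It thought that the cleavage of a carbon-carbon bond and a carbon-hydrogen bond would be only partly repaid at the saddle point. Weighing these, the forecaster guessed its value for the barrier.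

For the geometry, the forecaster pictured the hydrogen as already travelling toward oxygen at the saddle point. The breaking bond to carbon was expected to be clearly stretched, and the new bond to oxygen was expected to be already short. The forecaster inferred that a step costing energy should have a transition state resembling the products, and it guessed a late one.

The calculation can now be taken item by item, beginning with the hydrogen. In the reactant minimum the optimised structure has C1-H1 measuring 1.10 Å at the reactant end of the path. At the saddle point the same bond appears as C1-H1 measuring 1.40 Å at the transition state. On this distance, the forecast of 1.40 Å for C1-H1 is exactly the calculated value and counts as a hit. The other side of the transfer is the bond to oxygen, which the optimised saddle point has as O8-H1 measuring 1.21 Å, to be set beside O8-H1 measuring 0.97 Å at the product end of the path. The blind forecast of 1.20 Å for O8-H1 at the transition state is 0.01 Å shorter than the calculated value and counts as a hit. The third bond of the ring to be followed is the carbon-carbon bond at the quaternary centre: the computed geometries show C4-C7 measuring 1.55 Å at the reactant end of the path and C4-C7 measuring 2.29 Å at the transition state.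

Energies need a convention, stated once: barriers are counted from the minimum at the reactant end of the path; unless something else is named they are given in electronic energy, in the gas phase, at M06-2X/def2-TZVP//B3LYP-D3(BJ)/def2-SVP. Three functionals were applied to this step: on the geometries optimised at B3LYP-D3(BJ)/def2-SVP, the saddle point's and those of the minima on both sides, the barrier in electronic energy above the minimum at the reactant end of the path in the gas phase comes to 54.1 kcal/mol at B3LYP-D3(BJ)/def2-SVP, 60.3 kcal/mol at ωB97M-V/def2-TZVP and 57.9 kcal/mol at M06-2X/def2-TZVP. Between the two minima the calculation finds a reaction energy in electronic energy between the minima at the two ends of the path at M06-2X/def2-TZVP//B3LYP-D3(BJ)/def2-SVP in the gas phase that comes to 31.3 kcal/mol. The climb from the aldehyde to the saddle point comes out as a 57.9 kcal/mol barrier in electronic energy above the minimum at the reactant end of the path at M06-2X/def2-TZVP//B3LYP-D3(BJ)/def2-SVP in the gas phase. As to that height, the blind forecast of 51.0 kcal/mol for the barrier in electronic energy above the minimum at the reactant end of the path at M06-2X/def2-TZVP//B3LYP-D3(BJ)/def2-SVP in the gas phase lies 6.9 kcal/mol under the calculated value.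

What remains is the place of the saddle point along the way, and lengths alone do not show it. A second convention is needed here: by bond order is meant the Wiberg bond order in the IAO basis, by charge the IAO charge, at B3LYP-D3(BJ)/def2-SVP. For the hydrogen, C1-H1 stands at 57% of its change in bond order at the transition state, and O8-H1 stands at 54% of its change in bond order. In the calculation C1-H1 and O8-H1 are about equally far along at the transition state. For the carbon-carbon cleavage, C4-C7 stands at 65% of its change in bond order at the transition state. The bonds that change only their order are found as C7-C1 with a bond order of 1.45, C4-C3 with a bond order of 1.45 and C3-O8 with a bond order of 1.33. Over the whole ring, the three forming and breaking bonds have made 59% of their change in bond order on average, and the path runs in one stage. Regarding the character of the saddle point, the blind forecast that the transition state would be late does not hold: this is a central transition state.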